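The isobutyl member: `CC(C)CC(C)(C)[S@H+:7][SiH2-:1]>>CC(C)CC(C)(C)[S:7][SiH3:1]`
The 4-chlorophenyl member: `CC(C)(c1ccc(Cl)cc1)[S@H+:7][SiH2-:1]>>CC(C)(c1ccc(Cl)cc1)[S:7][SiH3:1]`
Each of the two reactions drawn here, read from left to right, is a shift of a hydrogen from sulfur to silicon in the Lewis adduct of a silylene with a single thiol molecule, the second half of the insertion into the S-H bond, computed in the gas phase.

Same in the isobutyl member and the 4-chlorophenyl member: the reacting core. Each reactant has a sulfur, S7, bonded to three atoms: a silicon, Si1, the migrating hydrogen, H7, and a carbon that bears no hydrogen. As drawn, S7 has a formal plus charge and Si1 a formal minus charge, and Si1 carries two hydrogens of its own. In both reactions the Si1-H7 bond forms and the S7-H7 bond breaks, in the same step. The carbon on S7 has two methyl groups in both members, and its third substituent is the one group that is changed. In the isobutyl member that is an open chain of four carbons, joined through its methylene end. In the 4-chlorophenyl member it is a benzene ring joined directly to that carbon, with chlorine at the ring position opposite the attachment. Either way, the changed group sits next to S7, on the neighbouring carbon, and on no reacting atom. Each product is neutral: S7 is bonded to its carbon and to Si1, and Si1 bears three hydrogens, the former H7 among them.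

Electronic energy and the level B3LYP-D3(BJ)/def2-SVP apply to every barrier here; either member's barrier starts from the reactant at its lowest located minimum; at 1.0 kcal/mol or less a gap counts as too close to call; no structure is optimised anew in the solvent model: the geometries are the gas-phase ones.

The isobutyl member's barrier stands at 18.6 kcal/mol and the 4-chlorophenyl member's at 17.7 kcal/mol in the gas phase; the gap, 0.9 kcal/mol, is too close to call.

In a conductor-like polarizable continuum model of toluene the barrier is 20.7 kcal/mol for the isobutyl member and 19.6 kcal/mol for the 4-chlorophenyl member; the gap is 1.1 kcal/mol, and the lower barrier is the 4-chlorophenyl member's.

The barriers move by +2.1 kcal/mol for the isobutyl member and by +1.9 kcal/mol for the 4-chlorophenyl member between the gas phase and the conductor-like model of toluene: the gap (the 4-chlorophenyl member's barrier less the isobutyl member's) goes from -0.9 kcal/mol to -1.1 kcal/mol and so moves by 0.2 kcal/mol.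

Across 123 counted pairs of 117 reactions in this class, the same change of medium moves a barrier by 2.1 kcal/mol in the median and a pair's gap by 0.2 kcal/mol, sizes without sign; eight of ten gaps move by 0.4 kcal/mol or less; where the gap is called in the gas phase, in 50 pairs, the order holds in the conductor-like model of toluene in 43, turns in none and is too close to call in 7; this pair is among those counted.

Where a further pair of the class comes in, what the gap is in the gas phase serves as the estimate in the conductor-like model of toluene, and eight of ten stay within 0.4 kcal/mol of that; a barrier by itself moves by 2.1 kcal/mol in the median, at least twice as far as a gap (0.2 kcal/mol); what is counted is what the change of medium does to a pair's gap, not the error of the continuum model.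

For this pair the gap's move is 0.2 kcal/mol: within the 0.4 kcal/mol that covers eight cases of ten; too close to call in the gas phase, the pair's order is called in the conductor-like model of toluene: the 4-chlorophenyl member has the lower barrier.

How often such an estimate holds was counted on some computed cases of the class; for further cases it may hold less often.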